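`COC(=O)C[CH-:2][N+:1](C)(C)[CH2:3][CH3:9]`

Reacting atoms first. N1 carries a formal plus charge and two methyl groups, and it is bonded to C2 and C3. C2 carries a formal minus charge, one hydrogen and a methylene group, and that methylene group is attached to the carbonyl carbon of a methyl ester. C3 and C9 make up an ethyl group on N1: C3 is its methylene end, C9 its methyl end, and H9 is one of the three hydrogens on C9. Drawn out, the step is `COC(=O)C[CH-:2][N+:1](C)(C)[CH2:3][CH3:9]>>[CH2:9]=[CH2:3].COC(=O)C[CH2:2][N:1](C)C`.

The step drawn here, read from left to right, is an alpha',beta elimination of a free ammonium ylide over five centres, the ylide carbon taking the beta hydrogen, giving an alkene and a tertiary amine.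

The left side is one molecule, neutral overall, with its two formal charges on the neighbouring atoms N1 and C2. The right side is two molecules, both without formal charges. One is ethene, `[CH2:9]=[CH2:3]`, built from C3 and C9, each with two hydrogens. The other is `COC(=O)C[CH2:2][N:1](C)C`, a methyl ester in which two methylene groups link the carbonyl carbon to N1, and C2 is the methylene group on N1. On the product side, H9-C2 is a new bond. H9-C9 is gone, with H9 passing from C9 to C2. C3-N1 is gone as well. C9-C3 rises to a double bond.

Each reaction energy is taken between the separate, relaxed molecules of the two sides; both levels are run on one set of geometries, from B3LYP-D3(BJ)/def2-SVP; the energies are electronic, in the gas phase. The reaction energy of this step is -41.6 kcal/mol at B3LYP/def2-SVP, -33.0 kcal/mol at B3LYP-D3(BJ)/def2-SVP: a shift of +8.6 kcal/mol. Among the 34 steps counted for this class, the same change of level shifts the reaction energy by +7.7 kcal/mol in the median, by +6.8 kcal/mol to +7.9 kcal/mol in eight of ten; among those counted, this step lies over that span. On a further step of the class, its reaction energy at B3LYP/def2-SVP plus 7.7 kcal/mol stands for the one at B3LYP-D3(BJ)/def2-SVP, allowing 0.9 kcal/mol, as far as that span reaches from the median; that margin is on the change of level alone. For this step the rule yields -41.6 kcal/mol plus 7.7 kcal/mol, that is -33.9 kcal/mol, against -33.0 kcal/mol at B3LYP-D3(BJ)/def2-SVP; the difference, 0.9 kcal/mol, is inside the margin; a step beyond the span's end nearer the median can still lie inside the margin, which is the span's longer side.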